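`O=[C:5]=[CH:1]Cl.C1[CH:2]=[CH:8]1>>O=[C:5]1[C@@H:1](Cl)[C@@H:8]2C[C@H:2]12`

`O=[C:5]=[CH:1]Br.C1[CH:2]=[CH:8]1>>O=[C:5]1[C@H:1](Br)[C@H:8]2C[C@@H:2]12`

Taken from left to right as drawn, the one reaction is a [2+2] cycloaddition of a ketene with an alkene to a cyclobutanone and so is the other.

The single change between the two structures is the halogen on C1: chlorine in the chloro member, bromine in the bromo member. On the left-hand side of each reaction stand two molecules: the ketene, with C1 doubly bonded to C5 and C5 doubly bonded to oxygen, and a three-membered carbon ring with a double bond between C2 and C8. On the right-hand side stands one molecule, a cyclobutanone whose four-membered ring holds C1, C5, C2 and C8 and shares its C2-C8 edge with a three-membered ring. In both members two bonds form, C1-C8 and C5-C2. C1-C5 drops to a single bond, and C2-C8 drops to a single bond. The halogen sits on C1 on both sides, directly on an atom whose bonds change; in the cyclobutanone, C1 stands in the ring between C5 and C8.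

The four reaction energies are computed at B3LYP-D3(BJ)/def2-SVP for the gas phase; lower means more negative or less positive, and a lower member is named only where the two differ by more than 1.0 kcal/mol; either member's reaction energy is a difference between the separate, relaxed molecules of the two sides: right-hand side less left-hand side; structures are not part of the comparison: reactants and products are those of B3LYP-D3(BJ)/def2-SVP, and so are the harmonic frequencies; in the free energies the temperature is 298.15 K and each molecule is an ideal gas at 1 atm; two molecules end as one in both reactions: translation and rotation are given up for vibration, a loss of entropy that the free energy counts and the electronic energy does not.

In electronic energy, -60.0 kcal/mol is computed as the reaction energy of the chloro member, -58.7 kcal/mol as that of the bromo member, so that the chloro member lies 1.3 kcal/mol lower.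

In free energy the reaction energy of the chloro member is -42.5 kcal/mol and that of the bromo member -41.2 kcal/mol; the two differ by 1.3 kcal/mol, with the chloro member the lower.

On paper, the bromo member's reaction forwards and the chloro member's backwards add up to an exchange, whose energy is the bromo member's reaction energy less the chloro member's.

As the kind of energy changes, the chloro member's reaction energy shifts by +17.5 kcal/mol, the bromo member's by +17.5 kcal/mol: the difference stays at +1.3 kcal/mol, the same to the tenth.

Within the class (45 counted pairs from 58 reactions), the median sizes are 17.1 kcal/mol for the shift of a reaction energy and 0.4 kcal/mol for the change of a difference; in eight pairs out of ten the change stays at 0.6 kcal/mol or less; a lower member can be named in electronic energy in 39 pairs: in free energy the same member is lower in 38, the other in none, and the call is too close in 1; this pair is part of that count.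

If the pair is a new one of this class, take the difference as it stands in electronic energy and use that value in free energy: eight pairs out of ten stay within 0.6 kcal/mol; of the 39 ranked pairs the ranking survives in 38; the 0.4 kcal/mol of a difference compares with 17.1 kcal/mol for a reaction energy on its own: at least double; agreement between the two settings is counted; the accuracy of the harmonic treatment is a separate matter.

The rule holds exactly here: the difference is the same to the tenth at both settings; and the chloro member keeps the lower reaction energy from electronic energy to free energy.

How often such an estimate holds was counted on some computed cases of the class; for further cases it may hold less often.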